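How high is the barrier for this ring closure, and how far does that number depend on what surrounds the two partners?

Let us begin with the drawing, where the reaction reads `CC(=O)[C:4]#[N+:8][S-:9].CC/[CH:3]=[CH:5]/C=O>>CC[C@H:3]1[S:9][N:8]=[C:4](C(C)=O)[C@@H:5]1C=O`. On the left stands a chain of three reacting atoms: C4, N8 and S9. C4 carries an acetyl group and is joined to N8 by a triple bond. N8 bears a formal plus charge, S9 bears a formal minus charge, and S9 has no other substituent, so C4 and S9 are the two ends of the chain. The partner is an open-chain aldehyde with one carbon-carbon double bond, and that bond joins its two reacting atoms, C3 and C5. An ethyl group sits on C3, and a formyl group sits on C5.

Now look at the right-hand side. The product holds a ring of five atoms, and going round it you meet C3, S9, N8, C4 and C5. Reading those neighbours tells you how the ends have paired up: the carbon with the acetyl group is bonded to the carbon with the formyl group, and the sulfur is bonded to the carbon with the ethyl group. So C4-C5 is a new bond and S9-C3 is a new bond, both formed in the same step. C4-N8 is a triple bond on the left and a double bond on the right, and C5-C3 drops to a single bond. The formal charges on N8 and S9 are gone in the product as drawn. The acetyl and formyl groups stand on neighbouring ring atoms, C4 and C5, and their carbonyl groups are drawn unchanged on both sides. C3 and C5 are stereocentres in the product.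

That is the whole change of bonding, and the next question is how high the step is.

Energies are electronic, at B3LYP-D3(BJ)/def2-SVP; the barrier is counted from the complex of the two partners; each number in a solvent rests on single points at the gas-phase geometries and is set against the gas phase; 0.5 kcal/mol or less counts as about the same. For this ring closure, the calculation gives a barrier of 10.5 kcal/mol in the gas phase. Acetonitrile lowers the barrier by 0.2 kcal/mol in the conductor-like model and raises it by 0.3 kcal/mol in SMD: both count as about the same as in the gas phase. Toluene leaves the barrier unchanged to the tenth of a kcal/mol in the conductor-like model and raises it by 0.8 kcal/mol in SMD: the first counts as about the same as in the gas phase. Acetonitrile and toluene leave the barrier about where the other does, 0.2 kcal/mol apart, both in the conductor-like model. The charges are IAO charges. The labelled atoms are C3 and C5 of the aldehyde and C4, N8 and S9 of its partner: C4-C5 and S9-C3 are the new bonds, C4-N8 is a double bond in the product, and C5-C3 drops to a single bond. The labelled atoms bear 0.20 e more charge, whatever its sign, at the transition state than at the reactant end of the path. In every 100 steps computed alike whose labelled atoms bear over 0.10 e more charge, signs aside, at the transition state, acetonitrile in the conductor-like model lowers the barrier in 62, raises it in 17 and leaves it about the same in 21: this step belongs to the 21 with about the same barrier; in SMD acetonitrile leaves this step's barrier about the same.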